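`[CH2:8]=[NH+:5][CH2-:1].CC(=O)N(C)[CH:2]=[CH2:9]`

What does exchanging the methyl group on C2 of the alkene for an acetyl(methyl)amino group do to the barrier of this endo cycloaddition and to its transition state?

The dipole `[CH2:8]=[NH+:5][CH2-:1]` has N5 as its middle atom and C1 and C8 as its two ends. Its partner is either `[CH2:9]=[CH:2]N(C)C(C)=O` or `[CH2:9]=[CH:2]C`. In the first alkene, C2 carries a nitrogen that bears a methyl and an acetyl group. In the second, C2 carries a methyl group. C9 is the unsubstituted methylene end in both. The acetyl(methyl)amino member runs as `[CH2:8]=[NH+:5][CH2-:1].CC(=O)N(C)[CH:2]=[CH2:9]>>CC(=O)N(C)[C@H:2]1[CH2:1][NH:5][CH2:8][CH2:9]1`. Two bonds form, C1-C2 and C8-C9, and they close a five-membered ring. C9-C2 drops to a single bond, and so does C8-N5. The varied group therefore sits directly on an atom that gains a bond.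

The forecaster reasoned that methyl would do little to help a mismatched partner. It expected the amide nitrogen to polarize the double bond and lower the empty orbital of the alkene. The forecaster thought that a contact between the carbonyl oxygen and the hydrogen on N5 should add to this. It argued that these gains would outweigh the penalty for twisting the amide and the size of the group. The forecaster concluded that the acetyl(methyl)amino member would have the lower barrier, and it judged how wide the gap would be.

Here the level is ωB97M-V/def2-TZVP//B3LYP-D3(BJ)/def2-SVP in the gas phase, energies are told in electronic energy and a barrier is measured from the separated molecules, save where something else is named. The blind forecast that the acetyl(methyl)amino member would have the lower barrier does not hold: the barrier in electronic energy above the separated molecules at ωB97M-V/def2-TZVP//B3LYP-D3(BJ)/def2-SVP in the gas phase for the methyl member, 1.7 kcal/mol, is lower than that for the acetyl(methyl)amino member, 2.9 kcal/mol. On the size of the gap, the blind forecast of 3.0 kcal/mol for the gap by which the acetyl(methyl)amino member would lie below the other, both barriers taken in electronic energy above the separated molecules at ωB97M-V/def2-TZVP//B3LYP-D3(BJ)/def2-SVP in the gas phase, came out 4.2 kcal/mol too large. Between the two members, the barrier in electronic energy above the separated molecules at ωB97M-V/def2-TZVP//B3LYP-D3(BJ)/def2-SVP in the gas phase of the acetyl(methyl)amino member lies 1.2 kcal/mol above that of the methyl member.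

Now the transition states, each endo, with the reacting atoms in a ring of five atoms. Charges are IAO charges and bond orders are Wiberg bond orders in the IAO basis, at B3LYP-D3(BJ)/def2-SVP. The change sits on C2. The bond to ask about next is C1-C2, and then C8-C9 at the other end of the new ring. At the transition state of the acetyl(methyl)amino member, C8-C9 and C1-C2 are about equally far along. Likewise, at the transition state of the methyl member, C8-C9 and C1-C2 are about equally far along. The transition state is early in both members. The two members are about the same in the share of its change in bond order that C8-C9 has made, the share of its change in bond order that C1-C2 has made, the charge on C8, the charge on C1 and the charge on C9, all at the transition state. The atom that carries the varied group stands apart: the charge on C2 at the transition state of the methyl member, -0.14 e, is more negative than that at the transition state of the acetyl(methyl)amino member, -0.10 e.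

Where the step ends is the next question. At that end, the reaction energy in electronic energy between the separate, relaxed molecules of the two sides at ωB97M-V/def2-TZVP//B3LYP-D3(BJ)/def2-SVP in the gas phase for the acetyl(methyl)amino member, -68.7 kcal/mol, is higher than that for the methyl member, -72.0 kcal/mol. Last comes the pair of barriers on the geometries' own footing: the barrier in electronic energy above the separated molecules at B3LYP-D3(BJ)/def2-SVP in the gas phase for the methyl member, -0.5 kcal/mol, and that for the acetyl(methyl)amino member, -0.1 kcal/mol, are about the same.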